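`COCC[C:4]1(F)[N:3]=[N:6]1>>COCC[C:4]F.[N:3]#[N:6]`

`N#CC[C:4]1([F:9])[N:3]=[N:6]1>>N#CC[C:4][F:9].[N:3]#[N:6]`

The two reactions shown share their class: either one, taken from left to right as drawn, is a loss of dinitrogen from a diazirine to a carbene.

The single change between the two structures is one group: the methoxymethyl member carries a methoxymethyl group at the spot where the cyano member carries a cyano group. Each left-hand side is a diazirine, a three-membered ring of one carbon and two nitrogens joined by a double bond. The ring carbon is C4, the nitrogens are N3 and N6, and C4 bears a fluorine and a methylene carbon. Each right-hand side is two separate molecules: a carbene centred on C4, and dinitrogen made of N3 and N6. In both reactions C4-N3 and C4-N6 break, and the ring is gone. N3-N6 rises from a double to a triple bond. On both sides the changed group stands on that methylene carbon, which lies between it and C4, so the group is two bonds out from C4.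

Neither the kind of energy nor the level changes: each number is an electronic reaction energy at B3LYP-D3(BJ)/def2-SVP; in the solvent model no structure is relaxed again: reactants and products stand as optimised in the gas phase; which member has the lower, that is the more negative, reaction energy is said only for differences above 1.0 kcal/mol; a reaction energy is, for both members, the difference between the separate, relaxed molecules of the two sides, left-hand side subtracted from right-hand side. In the gas phase the reaction energy of the methoxymethyl member is 14.7 kcal/mol and that of the cyano member 12.1 kcal/mol; the cyano member's reaction energy is the lower of the two, by 2.6 kcal/mol. In a conductor-like polarizable continuum model of toluene the methoxymethyl member shows a reaction energy of 13.9 kcal/mol, the cyano member one of 11.2 kcal/mol; the cyano member's reaction energy is the lower of the two, by 2.7 kcal/mol. Run the cyano member's reaction forwards and the methoxymethyl member's backwards, on paper: the energy of that exchange is the cyano member's reaction energy less the methoxymethyl member's. The methoxymethyl member's reaction energy shifts by -0.8 kcal/mol between the gas phase and the conductor-like model of toluene; the cyano member's shifts by -0.9 kcal/mol; the difference reads -2.6 kcal/mol in the gas phase and -2.7 kcal/mol in the conductor-like model of toluene and so changes by 0.1 kcal/mol. Within the class (75 counted pairs from 57 reactions), signs aside, the median is 0.9 kcal/mol for a reaction energy's shift and 0.1 kcal/mol for a difference's change, and 0.3 kcal/mol bounds the change in eight pairs out of ten; for the 55 pairs that can be ranked in the gas phase, the ranking in the conductor-like model of toluene is the same in 54, reversed in none and too close to call in 1; this pair is part of that count. On a further pair from this class, take the difference in the conductor-like model of toluene to be its value in the gas phase: within 0.3 kcal/mol of that value eight times out of ten; the lower member stays the lower in 54 of 55 pairs that can be ranked; for a single reaction energy the median shift is 0.9 kcal/mol, two times the difference's 0.1 kcal/mol or more; agreement between the two settings is counted; the accuracy of the continuum model is a separate matter. The rule, applied to this pair, misses by 0.1 kcal/mol, within the 0.3 kcal/mol allowed; in the gas phase as in the conductor-like model of toluene, the lower reaction energy belongs to the cyano member.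

How often such an estimate holds was counted on some computed cases of the class; for further cases it may hold less often.

On the same geometries the more reliable ωB97M-V/def2-TZVP gives gas-phase reaction energies of +8.3 kcal/mol for the methoxymethyl member and +5.9 kcal/mol for the cyano member.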